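Right, look with me at this case. We begin at the reactant end of the path, where the two partners stand apart as drawn and every bond is still the one you see on the left: `COC(=O)[N-:3][N+:9](C)=[CH2:2].c1csc([C:8]#[CH:1])c1>>COC(=O)[N:3]1[N:9](C)[CH2:2][CH:1]=[C:8]1c1cccs1`. The step drawn here, read from left to right, is a 1,3-dipolar cycloaddition of an azomethine imine to an alkyne.

Take the left-hand partner, `[CH2:2]=[N+:9](C)[N-:3]C(=O)OC`. You have a chain of three atoms. C2 is a methylene end, double-bonded to N9. N9 carries a methyl group and the formal positive charge. N3 carries the formal negative charge and a methoxycarbonyl group. Now the other partner, `[CH:1]#[C:8]c1cccs1`. It is a terminal alkyne: C1 holds the hydrogen, and C8 holds the thiophene ring.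

What has to happen, going by the drawing alone? Two bonds form, C2-C1 and N3-C8. In the same step C2-N9 drops to a single bond and C1-C8 drops to a double bond. Look at the right-hand side, `COC(=O)N1C(c2cccs2)=CCN1C`. It has a new five-membered ring, with the two nitrogen atoms still joined to each other, and the formal charges are gone.

The drawing leaves the course of all this open, so you need the calculation. Two conventions for what comes: what follows is electronic energy at B3LYP-D3(BJ)/def2-SVP in the gas phase, with each barrier counted from the complex of the two partners, wherever nothing else is named. In the same way, by bond order is meant the Wiberg bond order in the IAO basis.

Where does the transition state lie? The transition state is reached at 26% of the stretch of the path in which the bonds change.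

How high is it? The calculation gives a barrier of 9.6 kcal/mol at B3LYP-D3(BJ)/def2-SVP in the gas phase, in electronic energy, above the complex of the two partners. Right beside it stands a barrier of 14.6 kcal/mol at ωB97M-V/def2-TZVP//B3LYP-D3(BJ)/def2-SVP in the gas phase, in electronic energy, above the complex of the two partners.

How far have the two forming bonds come at that saddle point? The two forming bonds have made 23% of their change in bond order at the transition state, on average: by that measure (under 40% early, over 60% late) it is early; where it lies on the way, in per cent of the stretch, is another measure.

And which of the two is further along there? At the transition state, C2-C1 is further along than N3-C8.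

The path has a single stage. Now follow it onward, and keep your eye on C2-C1 and N3-C8. 49% into the stretch of the path in which the bonds change, the electronic energy at B3LYP-D3(BJ)/def2-SVP in the gas phase stands at 0.2 kcal/mol below the complex of the two partners; C2-C1 is 1.72 Å long (bond order 0.79), N3-C8 is 2.41 Å long (0.29).

Do the two bonds change together, or one after the other? Along the path N3-C8 lags behind C2-C1. C2-C1 has made half of its change by 35% of the stretch of the path in which the bonds change, and N3-C8 has made half of its change by 71% of that stretch.

Stay with N3 and C8 for our next stop on the path. 99% into the stretch of the path in which the bonds change, the electronic energy at B3LYP-D3(BJ)/def2-SVP in the gas phase stands at 39.2 kcal/mol below the complex of the two partners; C2-C1 is 1.52 Å long (bond order 1.00), N3-C8 is 1.55 Å long (0.94).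

The path goes on beyond the point at 99% of that stretch: the energy there is still 15.9 kcal/mol above the minimum at the product end of the path. The calculation finds a reaction energy of -55.1 kcal/mol at B3LYP-D3(BJ)/def2-SVP in the gas phase, in electronic energy, between the minima at the two ends of the path.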